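`[Ru:3]<-1(<-[CH:2]([C@H](/C=C/c2ccc(F)cc2)c2ccc(F)cc2)=[CH2:1]1)([Cl])(=[CH:4]c1ccc(F)cc1)([Cl])<-[P](C1CCCCC1)(C1CCCCC1)C1CCCCC1`

We begin with what stays put on both sides of the board: C4 keeps its fluorophenyl group, and C2 keeps its branched side chain, a carbon carrying a fluorophenyl group and a fluorostyryl arm. Here is the step, a ruthenium benzylidene alkene complex going to a ruthenacyclobutane: `[Ru:3]<-1(<-[CH:2]([C@H](/C=C/c2ccc(F)cc2)c2ccc(F)cc2)=[CH2:1]1)([Cl])(=[CH:4]c1ccc(F)cc1)([Cl])<-[P](C1CCCCC1)(C1CCCCC1)C1CCCCC1>>[Ru:3]1(<-[P](C2CCCCC2)(C2CCCCC2)C2CCCCC2)([Cl])([C@@H:4](c2ccc(F)cc2)[CH2:1][C@H:2]1[C@H](/C=C/c1ccc(cc1)F)c1ccc(cc1)F)[Cl]`. The step is a cycloaddition of a bound alkene to a ruthenium-carbon double bond. The ligands of Ru3 at the start include tricyclohexylphosphine and two chloride ligands. We also find the benzylidene carbon C4 on the metal, along with the alkene C2-C1, and C1 is the bare methylene end. As drawn, C4-C1 forms; the side-on hold of the alkene gives way to a bond from C2 to Ru3. At the end, Ru3, C4, C1 and C2 make up the ruthenacyclobutane ring, with the side chain on C2 and the fluorophenyl group on C4. The origin of the energies and coordinates is OrbMol v2, which is a neural network potential; OrbMol v2 imitates ωB97M-V/def2-TZVPD, and a small network taught at this level on like steps corrected energies and geometries alike. The complex was computed as a singlet at all three points.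

The forecaster had the structures, the type of step, the method and a remark on the start, and no number. The forecaster read the step as a crowded side-on complex turning into a compact ring, with ruthenium staying on C4 while gaining a full sigma bond to C2. It judged the bond-forming site favourable, because the small methylene end C1 attacks the carbene carbon C4. It reasoned that the branched group on C2 ended up beside the metal, near the phosphine and the aryl group on C4, and that this would lift the barrier a little above that of an unhindered alkene. It judged the phosphine a strong donor that still gave only moderate help in pushing electron density into the ring formation. It expected the fluorinated aryl to make the carbene slightly more electrophilic, while part of its conjugation had to go as C4 pyramidalised. Finding no strongly polar charge separation and a fairly ordinary reorganisation at the metal, it expected a modest barrier and a saddle point moderately early to central.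

Now we put the calculation on the board. Gas-phase electronic energy is meant, measured from the first minimum. Forming the ring costs an activation barrier of 2.3 kcal/mol. The barrier belongs to a single initial conformer. The end lies at -0.5 kcal/mol against the start, which counts as level. One barrier of the step, forward or back, is near the method's error. Zero-point energy is left out of the electronic energies. The guess for the barrier, 9.0 kcal/mol, proved 6.7 kcal/mol too high.

Next we trace the ring atom by atom, taking the new link first. C4-C1 is 1.99 Å in the transition state and 1.58 Å at the end. Then we read the old links. C2-C1 reads 1.43 Å in the transition structure, against 1.36 Å at the start and 1.57 Å at the end, and at the transition state Ru3-C4 reads 1.85 Å; it is 1.82 Å at the start and 1.95 Å at the end. Now we turn to the metal and the alkene carbons. Ru3-C2 is 2.13 Å at the transition state and 1.99 Å at the end, and Ru3-C1 runs from 2.25 Å at the saddle point to 2.21 Å at the end. At the end C1 is within reach of Ru3, a contact that is not drawn. The opening at the metal gets its own line on the board. At the start the angle C4-Ru3-C2 is 112°, at the saddle point 95°, at the end 88°. We finish with the second verdict. For C4-C1 at the saddle the guess came to 2.12 Å, 0.13 Å too long.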